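Student: How high is the barrier for this ring to fall apart, and what does the transition state look like?

Let us begin with what a forecaster could see, and what not. It had the drawn structures, the list of bonds that change, and the method to be used. It had no energy, no distance and no bond order from any calculation. The reaction is `[H]/N=[C:3]1\[N:6]=[N:9][CH:5](C)[CH2:1]1>>C[CH:5]=[N+:9]=[N-:6].N=[C:3]=[CH2:1]`. The reactant `[H]/N=[C:3]1/[CH2:1][CH:5](C)[N:9]=[N:6]1` is a ring of five atoms. In that ring C3 carries an imine nitrogen outside the ring and is bonded to N6 and to C1. N6 is doubly bonded to N9, N9 is bonded to C5, and C5 carries a methyl group and is bonded to C1, which is a methylene carbon. Two ring bonds are given up. C3-N6 breaks, and C5-C1 breaks. What remains are two fragments: `C[CH:5]=[N+:9]=[N-:6]`, built from C5, N9 and N6, and `[CH2:1]=[C:3]=N`, built from C1, C3 and the outer nitrogen.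

Now the forecast. The forecaster reasoned that two single bonds would be traded for the multiple bonds of two energy-rich fragments, so that the step should cost energy. It reasoned that the reverse union of the fragments should be easy and should release energy. The barrier was therefore expected to be the reaction energy with the barrier of that union on top. The forecaster argued that a step costing energy should have a late transition state, with both breaking bonds expected to be stretched beyond their normal lengths. On the two distances, the forecaster assumed that in the union of the fragments the carbon-carbon bond would form ahead of the carbon-nitrogen bond. It concluded that C3-N6 should be the more stretched bond in the fragmentation, and that C5-C1 should be somewhat shorter.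

Next, the geometry from the calculation. The ring starts with a C3-N6 distance of 1.46 Å at the reactant end of the path and a C5-C1 distance of 1.53 Å. The saddle point shows C3-N6 at 2.29 Å and C5-C1 at 2.29 Å at the transition state, and it has a single imaginary frequency of 519i cm-1. Along the whole way, the path runs in one stage. Within the imaginary mode, C3-N6 makes up 44% of the stretching of the two breaking bonds in the imaginary mode, and C5-C1 makes up 56% of the stretching of the two breaking bonds in the imaginary mode.

Distances tell only part of it, and bond orders tell the rest. A word on definitions: the charges are IAO charges and the bond orders are of Wiberg's kind, in the IAO basis, at B3LYP-D3(BJ)/def2-SVP. For the two ring bonds that are given up, the bond order of C3-N6 at the transition state, 0.26, is smaller than that of C5-C1, 0.33. Counted as progress, the two breaking bonds have made 71% of their change in bond order on average at the transition state. The calculation also gives a synchronicity of 0.95 at the transition state. The bonds that stay inside the fragments have changed as well: the calculation gives a bond order of 2.22 for N6-N9 at the transition state, a bond order of 1.54 for C1-C3 and a bond order of 1.31 for C5-N9.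

Only now do we need energies, and a convention for them: barriers are counted from the minimum at the reactant end of the path; unless something else is named they are given in electronic energy, in the gas phase, at ωB97M-V/def2-TZVP//B3LYP-D3(BJ)/def2-SVP. The calculation gives a reaction energy of 46.3 kcal/mol in electronic energy between the minima at the two ends of the path at ωB97M-V/def2-TZVP//B3LYP-D3(BJ)/def2-SVP in the gas phase. For the height of the saddle point across the three methods, the same saddle point gives a barrier in electronic energy above the minimum at the reactant end of the path in the gas phase of 61.5 kcal/mol at B3LYP-D3(BJ)/def2-SVP, 67.9 kcal/mol at M06-2X/def2-TZVP and 70.5 kcal/mol at ωB97M-V/def2-TZVP.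

That leaves the guesses, one by one. On where the saddle point lies along the path: the blind forecast that the transition state would be late holds: this is a late transition state. On the carbon-nitrogen distance: the blind forecast of 2.25 Å for C3-N6 at the transition state came out 0.04 Å too short, which counts as a hit. On the carbon-carbon distance: the forecast of 2.05 Å for C5-C1 came out 0.24 Å too short. On the energy: the blind forecast of 39.0 kcal/mol for the barrier in electronic energy above the minimum at the reactant end of the path at ωB97M-V/def2-TZVP//B3LYP-D3(BJ)/def2-SVP in the gas phase came out 31.5 kcal/mol too low.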